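On seeing the structures, the forecaster thought of the acetyl group at one end of the ylide before anything else. The step is drawn as `C/[N+:5]([CH2-:2])=[CH:7]\[C:8](C)=O.CC(C)[C:6]#[CH:9]>>CC(C)[C:6]1=[CH:9][C@@H:7]([C:8](C)=O)[N:5](C)[CH2:2]1`. The step drawn here, read from left to right, is a 1,3-dipolar cycloaddition of an azomethine ylide to an alkyne. Partner A is `[CH2-:2]/[N+:5](C)=[CH:7]/[C:8](C)=O`, which bears C2, N5, C7 and C8, and partner B is `[CH:9]#[C:6]C(C)C`, which bears C6 and C9. Partner A has a methyl group on N5, a methylene end at C2, and the acetyl group attached to C7 through its carbonyl carbon C8. Partner B is a terminal alkyne with the isopropyl group on C6 and a hydrogen on C9. The drawn product is a five-membered ring of N5, C2, C6, C9 and C7, in which a double bond joins C6 and C9. Two new carbon-carbon bonds form in the same step, C7-C9 and C2-C6.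

The forecaster pictured the ylide as strongly electron-rich. It reasoned that the methylene carbon C2 should carry the largest share of the nucleophilic character. It also reasoned that the acetyl group should drain density from C7. The bond C2-C6 was therefore expected to be the shorter of the two at the transition state, and C7-C9 was expected to be the longer. The forecaster judged that the isopropyl group on C6 would add some resistance at C2-C6 and leave that picture unchanged. On the barrier, the forecaster reasoned that the unactivated alkyne would push it up. It reasoned that the reactivity of the ylide would hold it down. The forecaster expected a strongly exothermic step, since a triple bond and a charge-separated dipole would give way to two sigma bonds and a neutral ring. The transition state should then come early, with both forming bonds still long.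

The calculation describes one particular path, of s-cis shape: the oxygen of the carbonyl group on C7 lies on the same side of its bond to C7 as the double bond to N5. Along this path, the path has a single stage. The optimised geometry shows C7-C9 at 2.47 Å at the transition state; the forecast of 2.50 Å for C7-C9 was 0.03 Å too long, which counts as a hit. In the finished ring the same bond has C7-C9 at 1.52 Å at the product end of the path. The other new bond, on the methylene side, shows C2-C6 at 2.30 Å at the transition state; the forecast of 2.25 Å for C2-C6 was 0.05 Å too short, which counts as a hit. Its counterpart in the ring is C2-C6 at 1.51 Å at the product end of the path.

A further measure comes from the electrons. By bond order is meant the Wiberg bond order in the IAO basis, by charge the IAO charge, at B3LYP-D3(BJ)/def2-SVP. The optimised structure has C7-C9 with a bond order of 0.22 at the transition state and C2-C6 with a bond order of 0.28. Among the bonds already present in the partners, the calculation shows C9-C6 with a bond order of 2.58, C7-C8 with a bond order of 1.16 and C2-N5 with a bond order of 1.38. Expressed as progress, C7-C9 stands at 22% of its change in bond order, and C2-C6 stands at 27% of its change in bond order. On average the two forming bonds stand at 25% of their change in bond order, alongside a synchronicity of 0.89 at the transition state. The blind forecast that the transition state would be early holds: the transition state is early.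

What passes between the two partners at this point? In terms of charge, partner A has given up 0.09 e of charge at the transition state, and partner B has taken up 0.09 e of charge at the transition state. Among the frontier orbitals, the gap from the HOMO of partner B to the LUMO of partner A at B3LYP-D3(BJ)/def2-SVP, 5.8 eV, is smaller than the gap from the HOMO of partner A to the LUMO of partner B at B3LYP-D3(BJ)/def2-SVP, 6.3 eV.

The energies remain. For these, what follows is electronic energy at ωB97M-V/def2-TZVP on geometries from B3LYP-D3(BJ)/def2-SVP in the gas phase, with each barrier counted from the complex of the two partners, wherever nothing else is named. Partner A requires 8.1 kcal/mol of electronic energy to distort partner A into its transition-state shape at B3LYP-D3(BJ)/def2-SVP in the gas phase. Partner B requires 9.2 kcal/mol of electronic energy to distort partner B into its transition-state shape at B3LYP-D3(BJ)/def2-SVP in the gas phase. Opposite these two costs stands an electronic interaction energy of -14.4 kcal/mol between the two distorted partners at the transition state at B3LYP-D3(BJ)/def2-SVP in the gas phase. The 8.1 kcal/mol of electronic energy to distort partner A, the 9.2 kcal/mol of electronic energy to distort partner B and the electronic interaction energy of -14.4 kcal/mol between them add up to the barrier of 2.9 kcal/mol in electronic energy above the separated molecules at B3LYP-D3(BJ)/def2-SVP in the gas phase. For the step as a whole the calculation finds a reaction energy of -67.4 kcal/mol at ωB97M-V/def2-TZVP//B3LYP-D3(BJ)/def2-SVP in the gas phase, in electronic energy, between the minima at the two ends of the path. What remains is the height of the pass, where the calculation gives a barrier of 10.7 kcal/mol at ωB97M-V/def2-TZVP//B3LYP-D3(BJ)/def2-SVP in the gas phase, in electronic energy, above the complex of the two partners. The blind forecast of 13.5 kcal/mol for the barrier in electronic energy above the complex of the two partners at ωB97M-V/def2-TZVP//B3LYP-D3(BJ)/def2-SVP in the gas phase was 2.8 kcal/mol too high.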